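Two five-membered rings are drawn, `C[C:4]1=[CH:5][CH:9]=[CH:8]C1` and `Cl[C:4]1=[CH:5][CH:9]=[CH:8]C1`, and each meets the same partner, `[CH2:6]=[C:7](Cl)C=O`. The methyl member carries a methyl group on C4, the chloro member a chlorine atom on C4, and the structures differ in nothing else. C8, the other end of the diene, bears a hydrogen atom. On the partner, C6 is a methylene end, while C7 bears a chlorine atom and the aldehyde group.

Two bonds form, C4-C6 and C8-C7. C5-C9 rises to a double bond, while C4-C5, C9-C8 and C6-C7 drop to single bonds. The varied group therefore sits directly on an atom that gains a bond.

Drawings settle no more than that, and several things still have to be known. Does the exchange on C4 touch the barrier at all? Does it reach the new bond at C4? Does it reach C8-C7, at the other end of the diene? Where does the step end?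

Any answer on energy needs a convention: barriers are counted from the separated molecules; unless something else is named they are given in electronic energy, in the gas phase, at ωB97M-V/def2-TZVP//B3LYP-D3(BJ)/def2-SVP. Now the barrier itself. In the calculation, going from the methyl member to the chloro member raises the barrier in electronic energy above the separated molecules at ωB97M-V/def2-TZVP//B3LYP-D3(BJ)/def2-SVP in the gas phase by 1.2 kcal/mol, from 10.3 kcal/mol to 11.5 kcal/mol.

That pair of numbers leaves the structures at the saddle point unseen, and they have to be inspected member by member. The bond to ask about is C4-C6, where the varied group sits, and then C8-C7 beside it. How long are they? C4-C6 at the transition state of the methyl member, 2.01 Å, is shorter than C8-C7, 2.59 Å. With chlorine on C4, C8-C7 at the transition state of the chloro member, 2.59 Å, is longer than C4-C6, 2.01 Å.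

Lengths are one measure of progress and bond orders are another: bond orders are Wiberg bond orders in the IAO basis, at B3LYP-D3(BJ)/def2-SVP. Which of the two new bonds has come further in each member? At the transition state of the methyl member, C8-C7 is less advanced than C4-C6, and at the transition state of the chloro member, C4-C6 is further along than C8-C7.

A sceptic then wants the two members laid side by side, distance against distance and share against share. Does the group on C4 alter these quantities? In the optimised structures, the two members are about the same in the C4-C6 distance, the C8-C7 distance, the share of its change in bond order that C4-C6 has made and the share of its change in bond order that C8-C7 has made, all at the transition state.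

How far along the path does the saddle point lie? The transition state is early in both members.

Where does the step end, measured against the separate molecules? In the calculation, the reaction energy in electronic energy between the separate, relaxed molecules of the two sides at ωB97M-V/def2-TZVP//B3LYP-D3(BJ)/def2-SVP in the gas phase for the methyl member, -31.7 kcal/mol, and that for the chloro member, -32.6 kcal/mol, are about the same.

One question about the method remains open. What does the method used for the geometries give for the pair of barriers? The barrier in electronic energy above the separated molecules at B3LYP-D3(BJ)/def2-SVP in the gas phase for the methyl member, 3.8 kcal/mol, and that for the chloro member, 4.6 kcal/mol, are about the same.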